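What happens to the atoms of this small bicyclic ether as it opens up, and which bonds should I watch?

Start with the drawing, `C[C@H:7]1[CH2:4][C@H:5]2OC[C@@H:3]12>>C/[CH:7]=[CH:3]\CO[CH:5]=[CH2:4]`: a methyl group sits on C7, the ring oxygen sits on C5, and C3 carries a methylene group that leads to the same oxygen, while C4 is itself a methylene carbon with two hydrogens.

Two carbon-carbon bonds break and two carbon-carbon single bonds become double bonds: this step and the other members of its class, steps that start from one molecule, taken from two public data sets and computed anew, share this pattern of bonds.

The sorting looks at the changing bonds and at which of them share an atom, at nothing beyond in the molecule; the members hold up to 10 non-hydrogen atoms.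

Now take the reactant piece by piece. It is a bicyclic ether built from two four-membered rings that share the C5-C3 bond. One of them is all carbon: C7, C4, C5 and C3 in turn. The other runs from C5 through the oxygen and the unlabelled methylene carbon to C3. C7, C5 and C3 each bear one hydrogen, and all three are drawn with a defined configuration. C5 and C3 are the two bridgehead carbons.

Next, the changes. C7-C4 breaks, and this opens the all-carbon ring. C5-C3 breaks as well, and as the shared bond it belongs to both rings. C7-C3 rises to a double bond, and C4-C5 rises to a double bond.

The product is an open-chain ether with two new carbon-carbon double bonds. On C7-C3, the methyl group on C7 and the oxygen-bearing methylene on C3 stand cis to each other, and C5 and C4 make up a vinyl group on the oxygen.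

B3LYP-D3(BJ)/def2-SVP for energies, geometries and harmonic frequencies alike, an ideal gas at 298.15 K and 1 atm; in this class one molecule passes through the saddle point, and barriers count from the minimum at the reactant end of the path.

Three terms lead from the electronic barrier to the free energy of activation: zero-point energy, thermal enthalpy, and minus the temperature times the entropy, each as a change.

This step's barrier is 74.2 kcal/mol in electronic energy and 70.8 kcal/mol in free energy: a correction of -3.4 kcal/mol.

-0.2 kcal/mol is the entropy term by itself: translation and nearly all rotation of the single molecule carry through to the saddle point unchanged.

63 of this class's steps give a median correction of -3.3 kcal/mol; their middle four fifths span -5.0 kcal/mol to -1.7 kcal/mol; the step told here lies inside that range.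

To estimate a further step of this class, take 3.3 kcal/mol off its electronic barrier and expect to be within 1.7 kcal/mol, as for at least four in five counted steps.

Checked on this step itself: 70.9 kcal/mol from the rule, 70.8 kcal/mol from the calculation, a distance of 0.1 kcal/mol, inside the margin.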